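Take the two molecules as you find them drawn, `CC(C)/[CH:5]=[S+:2]/[O-:1]` and `FC(F)(F)[CH:3]=[CH2:8]`. In the sulfur compound an isopropyl group sits on C5, and C5 also carries one hydrogen and a double bond to S2. S2 bears a formal positive charge, and O1, bonded to it, bears a formal negative charge. In the alkene the trifluoromethyl group sits on C3, and C3 is doubly bonded to C8, a methylene end.

What do these two make? The product is drawn as `CC(C)[C@@H:5]1[S:2][O:1][CH2:8][C@H:3]1C(F)(F)F`. Count its ring: C5, S2, O1, C8 and C3, five atoms, and you will find no formal charges left on it.

Which bonds change? Read across the arrow, atom by atom. C5 now holds C3, so C5-C3 is a new bond. O1 has one neighbour on the left of the arrow and two on the right, and that second neighbour is C8, so O1-C8 is a new bond as well. C5-S2 drops to a single bond, and C3-C8 drops to a single bond. S2 keeps its two neighbours, and S2-O1 is drawn single on both sides.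

Where do the groups end up? The isopropyl group stays on C5 and the trifluoromethyl group stays on C3, so the two carbons that carry them are neighbours in the ring. C8 stands between C3 and O1, and S2 stands between C5 and O1. C5-C3 and O1-C8 form in the same step. At the saddle point the reacting atoms form a ring of five atoms, and its shape is exo.

How high is that saddle point?

Each number in a solvent rests on single points at the gas-phase geometries, in electronic energy at B3LYP-D3(BJ)/def2-SVP, and is set against the gas phase; the barrier is counted from the complex of the two partners; up to 0.5 kcal/mol counts as about the same.

The calculation finds a barrier of 14.9 kcal/mol in the gas phase.

In acetonitrile the conductor-like model raises the barrier by 0.5 kcal/mol and SMD raises it by 0.1 kcal/mol: both count as about the same as in the gas phase.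

In toluene the conductor-like model raises the barrier by 0.3 kcal/mol and SMD raises it by 0.2 kcal/mol: both count as about the same as in the gas phase.

Between the two solvents in the conductor-like model the barrier differs by 0.2 kcal/mol, which counts as about the same.

By charge is meant the IAO charge.

The labelled atoms are C5, S2 and O1 of the sulfur compound and C3 and C8 of the alkene, and at them C5-C3 and O1-C8 form, and C5-S2 and C3-C8 each drop to a single bond.

Signs aside, the labelled atoms bear 0.46 e less charge at the transition state than at the reactant end of the path.

Of every 100 steps computed alike whose labelled atoms bear over 0.10 e less charge, signs aside, at the transition state, acetonitrile in the conductor-like model lowers the barrier in 31, leaves it about the same in 36 and raises it in 33: this step is one of the 36 with about the same barrier; in SMD acetonitrile leaves this step's barrier about the same. A basis as small as def2-SVP describes oxidised sulfur poorly. With the geometries unchanged, a better level, ωB97M-V/def2-TZVP, gives this step a gas-phase barrier of 23.5 kcal/mol.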